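Which bonds have to be made and broken in `N#C[C:8]1=[C:11](C#N)[C@@H:5]2[CH2:6][CH2:10][C@H:4]1[CH:3]=[C:2]2c1cccnc1>>N#C[c:8]1[c:11](C#N)[cH:5][c:2](-c2cccnc2)[cH:3][cH:4]1.[CH2:6]=[CH2:10]`? Compare the labels on the two sides: C5-C6 and C4-C10 break, and no two atoms that stand apart on the left end up joined on the right. As drawn, from left to right, this step is a retro-Diels-Alder loss of an alkene from a bicyclooctadiene to an arene.

What do you have on the left? The reactant `N#C[C:11]1=[C:8](C#N)[C@@H:4]2[CH:3]=[C:2](c3cccnc3)[C@H:5]1[CH2:6][CH2:10]2` is a bicyclic molecule with C4 and C5 as its bridgeheads. Three bridges of two carbons each join them: C8 and C11, double-bonded to each other; C3 and C2, double-bonded to each other; and C10 and C6, a pair of methylene carbons joined by a single bond. What sits on these atoms? C4 and C5 each carry one hydrogen, and each is a stereocentre as drawn. C8 and C11 each carry a cyano group. C3 carries one hydrogen. C2 carries a pyridine ring, bonded through a ring carbon that has one carbon between it and the ring nitrogen.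

And on the right? You find two separate molecules. One is the arene `N#C[c:8]1[cH:4][cH:3][c:2](-c2cccnc2)[cH:5][c:11]1C#N`, whose ring runs through C4, C8, C11, C5, C2 and C3. C5-C11, C5-C2, C8-C4 and C4-C3, single on the left, gain double-bond character in that ring. C11-C8 and C3-C2, double on the left, are ring bonds of the arene. C4 and C5 are stereocentres no more. The other molecule is ethene, `[CH2:6]=[CH2:10]`, made up of C6 and C10, and C6-C10 rises to a double bond.

One set of geometries, optimised at B3LYP-D3(BJ)/def2-SVP, serves both levels; the comparison is of electronic energies in the gas phase; a reaction energy is the difference between the separate, relaxed molecules of the two sides. This step's reaction energy reads 4.8 kcal/mol at B3LYP-D3(BJ)/def2-SVP and 7.1 kcal/mol at ωB97M-V/def2-TZVP, a shift of +2.3 kcal/mol. In this class, with 149 steps counted, the shift has a median of +3.6 kcal/mol, eight of ten from +2.4 kcal/mol to +5.3 kcal/mol; among those counted, this step lies under that span. With a further step of this class in hand, add 3.6 kcal/mol to the value at B3LYP-D3(BJ)/def2-SVP, and the result estimates its reaction energy at ωB97M-V/def2-TZVP, with a margin of 1.7 kcal/mol (how far the span above reaches from its median); what the margin covers is the shift's spread among the counted steps, not the error of either level. For this step the rule yields 4.8 kcal/mol plus 3.6 kcal/mol, that is 8.4 kcal/mol, against 7.1 kcal/mol at ωB97M-V/def2-TZVP; the difference, 1.3 kcal/mol, is inside the margin; since the margin is the span's longer side, a step beyond the end nearer the median can still lie inside it.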